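`C/[N+:6]([O-:1])=[CH:7]/c1ccc(Cl)cc1.CC(=O)[C:4]#[CH:8]`

Let us draw the ring in which the bonds change: O1, N6, C7, C4 and C8, five atoms at the transition state. Three of them come from `C/[N+:6]([O-:1])=[CH:7]/c1ccc(Cl)cc1`, where O1 carries the negative formal charge, N6 the positive one, and C7 bears the chlorophenyl group. The other two come from `CC(=O)[C:4]#[CH:8]`, where C4 holds the acetyl group and C8 is the terminal carbon with its hydrogen. Two bonds form: C7-C4 forms, and O1-C8 forms. Within the partners, C7-N6 drops to a single bond, and the triple bond C4-C8 goes down to a double bond. What we get is `CC(=O)C1=CON(C)[C@@H]1c1ccc(Cl)cc1`.

Now we ask how high the saddle point lies, and right away we have to ask a further question: high in which kind of energy? One and the same saddle point can be quoted in several ways, so we fix our convention: barriers are counted from the separated molecules; unless something else is named they are given in electronic energy, in the gas phase, at ωB97M-V/def2-TZVP//B3LYP-D3(BJ)/def2-SVP.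

In that convention the calculation gives a barrier of 8.2 kcal/mol in electronic energy above the separated molecules at ωB97M-V/def2-TZVP//B3LYP-D3(BJ)/def2-SVP in the gas phase. With the vibrational ground level included, we have a barrier of 9.2 kcal/mol in electronic energy with zero-point energy above the separated molecules at ωB97M-V/def2-TZVP//B3LYP-D3(BJ)/def2-SVP in the gas phase. What does the thermal correction to enthalpy do? Here going from electronic energy to enthalpy at B3LYP-D3(BJ)/def2-SVP in the gas phase moves the barrier, counted from the separated molecules, by 0.6 kcal/mol, which counts as about the same, and the saddle point then stands at a barrier of 8.8 kcal/mol in enthalpy above the separated molecules at ωB97M-V/def2-TZVP//B3LYP-D3(BJ)/def2-SVP in the gas phase.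

Next comes the step to free energy, and what does it do to our number? We find that going from electronic energy to free energy (harmonic, 1 atm) at B3LYP-D3(BJ)/def2-SVP in the gas phase raises the barrier, counted from the separated molecules, by 13.5 kcal/mol. On the board that reads as a barrier of 21.7 kcal/mol in free energy (harmonic, 1 atm) above the separated molecules at ωB97M-V/def2-TZVP//B3LYP-D3(BJ)/def2-SVP in the gas phase.

How are the softest vibrations treated in this? In the treatment after Grimme, the entropy of each vibration is placed between that of a harmonic oscillator and that of a free rotor, closer to the rotor the softer the vibration is, while zero-point energy and enthalpy stay harmonic. Computed this way, the step has a barrier of 22.8 kcal/mol in free energy (low modes after Grimme, 1 atm) above the separated molecules at ωB97M-V/def2-TZVP//B3LYP-D3(BJ)/def2-SVP in the gas phase.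

What remains is the standard state. With the harmonic entropies we write a barrier of 19.8 kcal/mol in free energy (harmonic, 1 M) above the separated molecules at ωB97M-V/def2-TZVP//B3LYP-D3(BJ)/def2-SVP in the gas phase. With the treatment after Grimme the last line on our board is a barrier of 20.9 kcal/mol in free energy (low modes after Grimme, 1 M) above the separated molecules at ωB97M-V/def2-TZVP//B3LYP-D3(BJ)/def2-SVP in the gas phase.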